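`[H]/N=[C:7](/C)[C:5](=[O:3])[C:1]#C`

C5 is a ketone carbon carrying O3, and it has two carbon neighbours: C1, the internal carbon of a terminal alkyne whose other carbon bears a hydrogen, and C7, an imine carbon that carries a methyl group and a nitrogen with its hydrogen. The step as drawn is `[H]/N=[C:7](/C)[C:5](=[O:3])[C:1]#C>>[O+:3]#[C-:5].[H]/N=[C:7](/C)[C:1]#C`. The class of this step gathers steps that start from one molecule, drawn from two public data sets and recomputed at one level, in each of which, as here, a carbon-carbon bond forms, two carbon-carbon bonds break and a carbon-oxygen double bond becomes a triple bond. Membership goes by the changing bonds and by which of them share an atom, not by what else the molecule bears; the largest member has 10 non-hydrogen atoms. The reactant `[H]/N=[C:7](/C)[C:5](=[O:3])[C:1]#C` is a single open-chain molecule of seven non-hydrogen atoms, with the carbonyl unit of C5 and O3 set in the chain between the imine carbon and the alkyne carbon. Both carbon-carbon bonds at C5 are lost: C5-C7 breaks and C5-C1 breaks. C7-C1 forms, joining the two atoms that flank C5 in the reactant. At the saddle point C1, C5 and C7 form a three-membered ring, and O3 lies outside it. The products are two molecules. One is carbon monoxide, `[C-:5]#[O+:3]`, built from C5 and O3, with C5-O3 drawn as a triple bond, a formal positive charge on O3 and a formal negative charge on C5. The other is `[H]/N=[C:7](/C)[C:1]#C`, in which the imine carbon C7 bears the alkyne carbon C1 directly. B3LYP-D3(BJ)/def2-SVP, gas phase, for energies, geometries and harmonic frequencies alike; in this class one molecule passes through the saddle point, and both barriers count from the minimum at the reactant end of the path. Zero-point energy is what a molecule's vibrations keep at absolute zero; a barrier takes in its change from starting point to saddle point. For this step the calculation gives 81.1 kcal/mol in electronic energy and 77.8 kcal/mol with zero-point energy: its correction is -3.3 kcal/mol. Counted over 36 of the class's steps, the correction has a median of -3.2 kcal/mol; the middle four fifths reach from -4.1 kcal/mol to -2.7 kcal/mol; the step told here lies inside that range. The rule to carry over: electronic barrier less 3.2 kcal/mol gives the barrier with zero-point energy, within 0.9 kcal/mol for at least four in five counted steps. Checked on this step itself: 77.9 kcal/mol from the rule, 77.8 kcal/mol from the calculation, a distance of 0.1 kcal/mol, inside the margin.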